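On seeing `C=C(C[CH:8]=[CH2:5])[CH:4]([OH:2])[OH:9]>>C=C(C[CH:8]([OH:2])[CH3:5])[CH:4]=[O:9]`, the forecaster thought of a cyclic group transfer. It pictured a diol carbon that would hand one hydroxyl group and one hydroxyl hydrogen to the nearby alkene.

My own reading of the drawn structures, for later. The reactant `[CH2:5]=[CH:8]CC(=C)[CH:4]([OH:2])[OH:9]` carries two hydroxyl groups on C4 and a terminal alkene, C8 and C5, joined to the same backbone. The product is `C=C([CH:4]=[O:9])C[CH:8]([CH3:5])[OH:2]`. Four bonds change as drawn. O9-H9 breaks. C4-O2 breaks. C8-O2 forms. C5-H9 forms. C4-O9 rises to a double bond and C8-C5 drops to a single bond. The reacting atoms H9, O9, C4, O2, C8 and C5 form a ring of six atoms at the transition state.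

Now the reasoning toward the barrier. The forecaster reasoned that a ring of this size should be easy enough to reach for the flexible chain. It argued that a carbon-oxygen bond would have to give way while its replacement was only partly made. It also held that a hydroxyl hydrogen would have to be pushed onto a weakly basic alkene carbon, and that the charge separation should stay large. From these costs the forecaster expected a high barrier.

On the look of the transition state, the forecaster assumed a mildly exothermic step with strongly coupled bond changes, so it expected a central saddle point. The hydrogen H9 was expected to sit roughly between O9 and C5. The forecaster pictured the old bond to oxygen as stretched, and it expected the new bond to carbon to be still long.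

Then the calculation, geometry to begin with. The saddle point shows 1.26 Å for C5-H9 and 1.99 Å for C8-O2 and 1.42 Å for O9-H9 and 1.60 Å for C4-O2 at the transition state. A note on definitions: bond orders are Wiberg bond orders in the IAO basis and charges are IAO charges, at B3LYP-D3(BJ)/def2-SVP on the data set's geometries. On how far the two bonds to H9 have come: O9-H9 stands at 65% of its change in bond order at the transition state, and C5-H9 stands at 59% of its change in bond order. For the two bonds to O2: C8-O2 stands at 42% of its change in bond order, and C4-O2 stands at 31% of its change in bond order. Over the whole set, on average the four forming and breaking bonds stand at 49% of their change in bond order. The calculation also gives a synchronicity of 0.83 at the transition state. For the charges it gives 0.11 e on C8 at the transition state and -0.47 e on C5.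

Energies next, and the convention goes with them: barriers are counted from the reactant as the data set optimised it on its own; unless something else is named they are given in electronic energy, in the gas phase, at B3LYP-D3/TZVP. The energies are the RGD1 data set's own, at B3LYP-D3/TZVP; the set assigned the saddle point to this reaction with a trained classifier and reports no path followed from it at a DFT level; bond orders and charges are ours, at B3LYP-D3(BJ)/def2-SVP on the data set's geometries. The calculation gives a barrier of 55.9 kcal/mol in electronic energy at B3LYP-D3/TZVP in the gas phase (above the reactant as the data set optimised it on its own). For the two sides it gives a reaction energy of -12.2 kcal/mol in electronic energy at B3LYP-D3/TZVP in the gas phase (between the molecules of the two sides, each as the data set optimised it on its own). The way back has a reverse barrier of 68.2 kcal/mol in electronic energy at B3LYP-D3/TZVP in the gas phase (above the product as the data set optimised it on its own).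

Verdicts, item by item. On the height: the blind forecast of 42.0 kcal/mol for the barrier in electronic energy at B3LYP-D3/TZVP in the gas phase (above the reactant as the data set optimised it on its own) came out 13.9 kcal/mol too low. On where the saddle point sits: the blind forecast that the transition state would be central holds: the saddle point is central. On the new bond to carbon: the blind forecast of 1.40 Å for C5-H9 at the transition state came out 0.14 Å too long, which counts as a hit. On the old bond to oxygen: the forecast of 1.22 Å for O9-H9 came out 0.20 Å too short.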